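How far along its path does the saddle point of this step lie, and where does that place stand among the steps of its class?

At the reactant end of the path, before any bond has started to change, the reaction as drawn is `C[CH:4]=[N+:7]=[N-:6].C1COC([C:5]#[N:1])O1>>C[C@@H:4]1[N:7]=[N:6][N:1]=[C:5]1C1OCCO1`. The step drawn here, read from left to right, is a 1,3-dipolar cycloaddition of a diazo compound to a nitrile.

The left side holds two separate molecules. One is diazoethane, `C[CH:4]=[N+:7]=[N-:6]`. Its reacting chain runs C4, N7, N6: C4 is double-bonded to N7, N7 carries the formal positive charge and is double-bonded in turn to N6, and N6 carries the formal negative charge at the end of the chain. C4 bears a methyl group and one hydrogen. N6 bears no substituent.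

The other molecule is `[N:1]#[C:5]C1OCCO1`, a dioxolane ring of five atoms, three carbons and two oxygens, with a cyano group on the ring carbon that stands between the two oxygens. In the cyano group, C5 is triple-bonded to N1, and N1 is the end atom and bears no substituent. The one other neighbour of C5 is that ring carbon, which carries one hydrogen beside its two oxygens. The two oxygens therefore stand one atom away from C5.

Reading across the arrow, the two ends of the chain meet the two atoms of the cyano group. Two bonds form: C4-C5 joins carbon to carbon, and N6-N1 joins nitrogen to nitrogen. None of the bonds between these atoms breaks. C4-N7 drops to a single bond, and C5-N1 drops from a triple to a double bond. At the saddle point the reacting atoms form a ring of five atoms: C4, C5, N1, N6 and N7.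

The product is `C[C@@H:4]1[N:7]=[N:6][N:1]=[C:5]1C1OCCO1`, and its new ring holds three nitrogens and two carbons. The formal charges of the chain are gone from the drawing. C4 is now a ring carbon with four single bonds, bearing the methyl group and one hydrogen, and it is drawn with a defined configuration. C5 is double-bonded to N1 and bears the dioxolane ring, which passes through the step as drawn at the start.

At B3LYP-D3(BJ)/def2-SVP in the gas phase: electronic energies, counted from the complex of the two partners; a bond's progress is the share made of its change in Wiberg bond order between the path's two ends. 17.1 kcal/mol is the barrier, -10.0 kcal/mol the reaction energy. At the saddle point C4-C5 measures 2.01 Å (bond order 0.42) and N6-N1 measures 2.39 Å (bond order 0.24). There the two forming bonds have come 33% of their way on the mean; in its class, 53 steps computed alike, the median is 33% and eight of ten lie between 28% and 37%: this step lies inside that span. Cut in two at their median reaction energy, -10.0 kcal/mol, these steps part so: the more downhill half has its saddle points at a median of 31%, the other half at 36%: in this class the bonds have come less far at the saddle points of the more downhill steps; this step is of the more downhill half. Its class beside two others computed alike, in the order of their median reaction energies; each gives that median and the median of how far the bonds have come at the saddle points: 359 steps of the kind a 1,3-dipolar cycloaddition of an azimine to an alkyne: -50.3 kcal/mol, 30%; 195 steps of the kind a rearrangement of an isocyanide to a nitrile: -19.3 kcal/mol, 61%; this step's own class, 53 steps: -10.0 kcal/mol, 33%. Of every 100 steps of this step's class 55 have the bond in C4-C5's place further along at the saddle point, 0 the one in N6-N1's place, and in 45 the two are level or no call can be made; for this step no call can be made. A next step of this step's class has 5 points to allow for around the class's median: eight of ten or more of its steps keep within that; less far the more downhill that next step is.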